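`[OH+]=[C:5]([CH:7]=[CH2:4])/[CH:8]=[CH:3]/[c:2]1ccco1`

Let's start with the cation as drawn. C5 carries the protonated carbonyl oxygen and two arms. One arm is a plain vinyl group, C7 with its methylene end C4. The other arm runs through C8 to C3, and C3 carries a furan ring, attached through C2. The whole step is `[OH+]=[C:5]([CH:7]=[CH2:4])/[CH:8]=[CH:3]/[c:2]1ccco1>>O[C:5]1=[CH:8][C@H:3]([c:2]2ccco2)[CH2:4][CH+:7]1`.

What has to happen? The two arm ends join: C4-C3 forms, and it is the one new bond. In the same step, C4-C7 drops to a single bond, and so do C8-C3 and the bond from C5 to oxygen, while C5-C8 rises to a double bond. The product `OC1=C[C@H](c2ccco2)C[CH+]1` is drawn with a five-membered carbocycle, and the furan ring hangs from it.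

So how high is the climb to the saddle point of this step? And when someone quotes you "the barrier", which number do they mean? We need a convention before any energy: the level is ωB97M-V/def2-TZVP//B3LYP-D3(BJ)/def2-SVP in the gas phase and the energies are given in electronic energy, unless something else is named; a barrier is counted from the minimum at the reactant end of the path.

Begin with the bare electronic energy, where the calculation finds a barrier of 24.0 kcal/mol in electronic energy above the minimum at the reactant end of the path at ωB97M-V/def2-TZVP//B3LYP-D3(BJ)/def2-SVP in the gas phase. What happens when you include zero-point energy? You arrive at a barrier of 23.1 kcal/mol in electronic energy with zero-point energy above the minimum at the reactant end of the path at ωB97M-V/def2-TZVP//B3LYP-D3(BJ)/def2-SVP in the gas phase.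

Next comes enthalpy, with a barrier of 22.5 kcal/mol in enthalpy above the minimum at the reactant end of the path at ωB97M-V/def2-TZVP//B3LYP-D3(BJ)/def2-SVP in the gas phase. Seen as a shift, going from electronic energy to enthalpy at B3LYP-D3(BJ)/def2-SVP in the gas phase lowers the barrier, counted from the minimum at the reactant end of the path, by 1.5 kcal/mol.

And free energy? Treating every vibration as harmonic, the computed value is a barrier of 24.0 kcal/mol in free energy (harmonic, 1 atm) above the minimum at the reactant end of the path at ωB97M-V/def2-TZVP//B3LYP-D3(BJ)/def2-SVP in the gas phase. Now change the standard state, and you have a barrier of 24.0 kcal/mol in free energy (harmonic, 1 M) above the minimum at the reactant end of the path at ωB97M-V/def2-TZVP//B3LYP-D3(BJ)/def2-SVP in the gas phase.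

One more choice concerns the soft vibrations. What does the treatment of low modes after Grimme do? It places each vibration's entropy between that of a harmonic oscillator and that of a free rotor, the softer the vibration the closer to the rotor, while every other vibrational term stays harmonic.

With that treatment, the calculation arrives at a barrier of 23.9 kcal/mol in free energy (low modes after Grimme, 1 atm) above the minimum at the reactant end of the path at ωB97M-V/def2-TZVP//B3LYP-D3(BJ)/def2-SVP in the gas phase. Take the same treatment to the other standard state, and the saddle point stands at a barrier of 23.9 kcal/mol in free energy (low modes after Grimme, 1 M) above the minimum at the reactant end of the path at ωB97M-V/def2-TZVP//B3LYP-D3(BJ)/def2-SVP in the gas phase.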